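`CC[C@]1(C)C[C@@H:7]2[C:9](=O)[O:2][C@H:8]1[CH:6]=[CH:3]2`

I start with the drawing. C8 carries the ring oxygen O2 and is bonded to the quaternary carbon with its ethyl and methyl groups. C7 carries the carbonyl carbon C9 and is bonded to a methylene. C3 and C6 share the double bond that links C7 to C8 on the other side.

The step in front of me is `CC[C@]1(C)C[C@@H:7]2[C:9](=O)[O:2][C@H:8]1[CH:6]=[CH:3]2>>O=[C:9]=[O:2].CC[C@]1(C)C[CH:7]=[CH:3][CH:6]=[CH:8]1`.

As drawn, from left to right, this step is a retro-Diels-Alder loss of carbon dioxide from the bicyclic adduct of a 2-pyrone and an alkene.

I read off the bonds. C7-C9 breaks. C8-O2 breaks. C7-C3 rises to a double bond, and C6-C8 rises to a double bond. C3-C6 drops to a single bond. O2-C9 rises to a double bond.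

Before any number, I ask what a forecaster made of this from the structures alone. The forecaster reasoned that two sigma bonds breaking at once would cost energy. It reasoned that the strong second carbon-oxygen double bond of carbon dioxide would keep the barrier under that of a plain hydrocarbon fragmentation. The forecaster reasoned that stable carbon dioxide and new conjugation would put the products under the reactant. It reasoned that the two lost sigma bonds should limit that gain.

Now I need an energy. The level is ωB97M-V/def2-TZVP//B3LYP-D3(BJ)/def2-SVP in the gas phase, the energies are given in electronic energy and a barrier is counted from the reactant at its lowest located minimum, unless something else is named.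

I begin with the bare saddle point, and the calculation gives a 39.4 kcal/mol barrier above the reactant at its lowest located minimum, in electronic energy at ωB97M-V/def2-TZVP//B3LYP-D3(BJ)/def2-SVP in the gas phase. As to the climb, the blind forecast of 31.0 kcal/mol for the barrier in electronic energy above the reactant at its lowest located minimum at ωB97M-V/def2-TZVP//B3LYP-D3(BJ)/def2-SVP in the gas phase lies 8.4 kcal/mol under the calculated value.

I commit to that value and go on to the other kinds of energy. I switch on the vibrations at their zero point and arrive at a 36.9 kcal/mol barrier above the reactant at its lowest located minimum, in electronic energy with zero-point energy at ωB97M-V/def2-TZVP//B3LYP-D3(BJ)/def2-SVP in the gas phase.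

The enthalpy of activation is the enthalpy of the saddle point minus that of the reactant, with zero-point and thermal energy included. For this step I write down a 37.3 kcal/mol barrier above the reactant at its lowest located minimum, in enthalpy at ωB97M-V/def2-TZVP//B3LYP-D3(BJ)/def2-SVP in the gas phase.

Next is free energy, where I reach a 36.6 kcal/mol barrier above the reactant at its lowest located minimum, in free energy (harmonic, 1 atm) at ωB97M-V/def2-TZVP//B3LYP-D3(BJ)/def2-SVP in the gas phase. Treating the low modes after Grimme, I have a 36.5 kcal/mol barrier above the reactant at its lowest located minimum, in free energy (low modes after Grimme, 1 atm) at ωB97M-V/def2-TZVP//B3LYP-D3(BJ)/def2-SVP in the gas phase. Two values remain for the other standard state: a 36.6 kcal/mol barrier above the reactant at its lowest located minimum, in free energy (harmonic, 1 M) at ωB97M-V/def2-TZVP//B3LYP-D3(BJ)/def2-SVP in the gas phase and a 36.5 kcal/mol barrier above the reactant at its lowest located minimum, in free energy (low modes after Grimme, 1 M) at ωB97M-V/def2-TZVP//B3LYP-D3(BJ)/def2-SVP in the gas phase.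

Now the starting point of the count. I move the zero to the path's own end and find a 39.2 kcal/mol barrier above the minimum at the reactant end of the path, in electronic energy at ωB97M-V/def2-TZVP//B3LYP-D3(BJ)/def2-SVP in the gas phase.

Where does the step lead?

I note a reaction energy of -4.6 kcal/mol between the minima at the two ends of the path, in electronic energy at ωB97M-V/def2-TZVP//B3LYP-D3(BJ)/def2-SVP in the gas phase.

I also note a reaction energy of -7.7 kcal/mol between the minima at the two ends of the path, in electronic energy at B3LYP-D3(BJ)/def2-SVP in the gas phase.

I finish with a reaction energy of -1.2 kcal/mol between the separate, relaxed molecules of the two sides, in electronic energy at ωB97M-V/def2-TZVP//B3LYP-D3(BJ)/def2-SVP in the gas phase.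

The blind forecast of -14.0 kcal/mol for the reaction energy in electronic energy between the separate, relaxed molecules of the two sides at ωB97M-V/def2-TZVP//B3LYP-D3(BJ)/def2-SVP in the gas phase lies 12.8 kcal/mol under the calculated value.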